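`CC(=O)[C:6]1=[CH:4][C@H:7](C)[S:8](=O)(=O)[CH2:1]1`

What happens to the loss of sulfur dioxide from this ring when the acetyl group on C6 is replaced by a tert-butyl group?

Start with the two drawings, `CC(=O)[C:6]1=[CH:4][C@H:7](C)[S:8](=O)(=O)[CH2:1]1` and `C[C@H:7]1[CH:4]=[C:6](C(C)(C)C)[CH2:1][S:8]1(=O)=O`. Each is a five-membered ring holding a sulfur atom that bears two oxygens. S8 is bonded to C7, which carries a methyl group, and to the methylene carbon C1. C6 is double-bonded to C4 and singly bonded to C1. Two bonds break, C7-S8 and C1-S8. C6-C1 rises to a double bond, C7-C4 rises to a double bond, and C4-C6 drops to a single bond. What stays behind is a diene, `[CH2:1]=[C:6](/[CH:4]=[CH:7]/C)C(C)=O` in the acetyl case and `[CH2:1]=[C:6](/[CH:4]=[CH:7]/C)C(C)(C)C` in the tert-butyl case. The group that varies stands on C6, an atom that keeps all its neighbours while its bonds change order. It sits next to C1 and C4.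

The forecaster reasoned that the acetyl group would be a planar, conjugating, electron-withdrawing substituent. The forecaster argued that it would take up electron density through C6 and C1 as the carbon-sulfur bonds break. The forecaster expected the tert-butyl group to offer no such delocalization. The forecaster expected the acetyl member to have the lower barrier and guessed a figure for the gap.

Energies are given in electronic energy at ωB97M-V/def2-TZVP//B3LYP-D3(BJ)/def2-SVP in the gas phase, unless something else is named, and a barrier is counted from the reactant at its lowest located minimum. The blind forecast that the acetyl member would have the lower barrier holds: the barrier in electronic energy above the reactant at its lowest located minimum at ωB97M-V/def2-TZVP//B3LYP-D3(BJ)/def2-SVP in the gas phase for the acetyl member, 32.9 kcal/mol, is lower than that for the tert-butyl member, 34.4 kcal/mol. As for the size of the gap, the blind forecast of 1.5 kcal/mol for the gap by which the acetyl member would lie below the other, both barriers taken in electronic energy above the reactant at its lowest located minimum at ωB97M-V/def2-TZVP//B3LYP-D3(BJ)/def2-SVP in the gas phase, came out exactly right, which counts as a hit. In the calculation, the barrier in electronic energy above the reactant at its lowest located minimum at ωB97M-V/def2-TZVP//B3LYP-D3(BJ)/def2-SVP in the gas phase of the tert-butyl member lies 1.5 kcal/mol above that of the acetyl member.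

Next come the transition states themselves. Bond orders are Wiberg bond orders in the IAO basis and charges are IAO charges, at B3LYP-D3(BJ)/def2-SVP. The transition state is central in both members. The group on C6 stands next to C1, the carbon of one breaking bond, and the questions are about C1-S8, C7-S8 and the atoms they join. The two members are about the same in the share of its change in bond order that C7-S8 has made, the share of its change in bond order that C1-S8 has made, the charge on C7, the charge on C1 and the charge on S8, all at the transition state. Inside the acetyl member the two bonds can be set against each other: at the transition state of the acetyl member, C7-S8 is further along than C1-S8.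

At the end of the step, the reaction energy in electronic energy between the separate, relaxed molecules of the two sides at ωB97M-V/def2-TZVP//B3LYP-D3(BJ)/def2-SVP in the gas phase for the acetyl member, 20.2 kcal/mol, is lower than that for the tert-butyl member, 21.6 kcal/mol. One further computed comparison closes the answer: the barrier in electronic energy above the reactant at its lowest located minimum at B3LYP-D3(BJ)/def2-SVP in the gas phase for the acetyl member, 19.2 kcal/mol, is lower than that for the tert-butyl member, 20.5 kcal/mol.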